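`C[SiH:2](C)[CH2:4]/[CH:1]=[CH:8]/c1cc(F)cc(F)c1>>C[SiH:2](C)[C@H:8](c1cc(F)cc(F)c1)[CH:1]=[CH2:4]`

`CC(C)(C)/[CH:8]=[CH:1]/[CH2:4][SiH:2](C)C>>CC(C)(C)[C@H:8]([SiH:2](C)C)[CH:1]=[CH2:4]`

As drawn, from left to right, either reaction is a 1,3-silyl shift of an allylsilane.

The single change between the two structures is the group on C8: a 3,5-difluorophenyl ring in the 3,5-difluorophenyl member and a tert-butyl group in the tert-butyl member. The ring carries its two fluorine atoms meta to the ring carbon bonded to C8, and the tert-butyl group is bonded to C8 through a quaternary carbon bearing three methyl groups. Each reactant is an allylsilane built on the three-carbon chain C4, C1, C8. The silicon atom Si2 carries two methyl groups and one hydrogen and is bonded to the methylene carbon C4, C4 is singly bonded to C1, and C1 is doubly bonded to C8. In both members, Si2-C8 forms and Si2-C4 breaks. C1-C8 drops to a single bond, and C4-C1 rises to a double bond. The changed group therefore stands directly on a reacting atom: C8 gains the bond to silicon. Each product has a terminal vinyl group made up of C1 and C4, and its stereocentre C8 is bonded to Si2, C1, one hydrogen and the varied group.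

Either member's barrier starts from the reactant at its lowest located minimum; electronic energy and the level B3LYP-D3(BJ)/def2-SVP apply to every barrier here; each structure is the one optimised in the gas phase, with the solvent model added by a single-point calculation; two barriers that lie 1.0 kcal/mol or less apart count as too close to call. In the gas phase, the 3,5-difluorophenyl member has a barrier of 47.5 kcal/mol and the tert-butyl member one of 52.1 kcal/mol: the 3,5-difluorophenyl member has the lower barrier, by 4.6 kcal/mol. In a conductor-like polarizable continuum model of toluene the barrier is 46.6 kcal/mol for the 3,5-difluorophenyl member and 51.9 kcal/mol for the tert-butyl member: the 3,5-difluorophenyl member has the lower barrier, by 5.3 kcal/mol. From the gas phase to the conductor-like model of toluene the 3,5-difluorophenyl member's barrier moves by -0.9 kcal/mol and the tert-butyl member's by -0.2 kcal/mol; taken as the tert-butyl member's barrier less the 3,5-difluorophenyl member's, the gap is +4.6 kcal/mol in the gas phase and +5.3 kcal/mol in the conductor-like model of toluene, a move of 0.7 kcal/mol. Over 257 counted pairs, made of 198 reactions of this class, a single barrier moves by a median of 0.6 kcal/mol, the gap of a pair by a median of 0.2 kcal/mol, signs left aside; eight of ten gaps stay within 0.5 kcal/mol; counted over the 166 pairs whose gap is called in the gas phase: the same order in the conductor-like model of toluene in 162, the other order in none, too close to call in 4; the count takes in this pair too. When a further pair of the class is taken up, the gap in the conductor-like model of toluene is estimated as the gap in the gas phase, plus or minus 0.5 kcal/mol in eight cases of ten; against a gap's 0.2 kcal/mol, a barrier's own median move is 0.6 kcal/mol: twice as much or more; these numbers are on the change of medium alone, not on how true the continuum model is. With 0.7 kcal/mol, the move of this pair's gap lies beyond the allowance of 0.5 kcal/mol; and the order stands: the lower barrier is the 3,5-difluorophenyl member's in the gas phase and in the conductor-like model of toluene.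

How often such an estimate holds was counted on some computed cases of the class; for further cases it may hold less often.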